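`[Cl:8][C:4][Cl:5].CC(C)OC[C:9]#[CH:3]`

Start with what hangs on the carbons that react. On one side is dichlorocarbene, whose carbon C4 carries two chlorine atoms, Cl8 and Cl5, and nothing else. On the other side is a terminal alkyne with an isopropyl ether in its side chain. C3, the outer end of the triple bond, carries one hydrogen. C9, the inner end, carries a methylene group, and that methylene is joined to the ether oxygen, which bears the isopropyl group. The reaction as drawn is `[Cl:8][C:4][Cl:5].CC(C)OC[C:9]#[CH:3]>>CC(C)OC[C:9]1=[CH:3][C@:4]1([Cl:8])[Cl:5]`. As drawn, from left to right, this step is an addition of a singlet carbene to an alkyne (a cyclopropene forms).

Now go through the scheme atom by atom, the way you check any reaction drawing. C4 has two bonds as drawn in the carbene and four in the product. Two bonds form in this step, C4-C3 and C4-C9, and both start from the same carbon, so the one carbene carbon ends up joined to both alkyne carbons. C3-C9 is drawn as a triple bond in the alkyne and as a double bond in the product. No bond is drawn as breaking, and nothing leaves: every atom of the two reactants is found in the one product.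

The groups stay where they were. Cl8 and Cl5 are both on C4 on each side of the arrow. The hydrogen stays on C3, and the methylene stays on C9. The ether oxygen and the isopropyl group are carried through as drawn, with the oxygen two bonds away from C9 on both sides.

The product is a cyclopropene, a three-membered carbon ring with a double bond in it. Its ring atoms are C3, C4 and C9. The double bond lies between C3 and C9, and C4 is the saturated ring carbon, holding both chlorine atoms. The two alkene carbons differ as drawn: C3 has its hydrogen, and C9 has the side chain with the ether oxygen.

How far a bond has come means the share that it has made of its change in Wiberg bond order between the path's two ends; energies are electronic, at B3LYP-D3(BJ)/def2-SVP, in the gas phase, counted from the complex of the two partners. 4.1 kcal/mol up to the saddle point, -67.4 kcal/mol from end to end of the path. The saddle point in numbers: C4-C3 2.55 Å (bond order 0.29) and C4-C9 2.12 Å (bond order 0.30). 27%: so far, on the mean, the two forming bonds have come at the saddle point; over 45 steps of the class, computed alike, the median is 26%, and the middle eight tenths run from 18% to 31%: this step lies inside that span. Of these steps the half with a reaction energy of -66.8 kcal/mol or under has its saddle points at a median of 26%, the other half at 24%: in this class the two halves do not part clearly; this step is of the more downhill half. Beside two other classes computed alike, from the most downhill on, each with its median reaction energy and the median of how far the bonds have come at its saddle points: this step's own class, 45 steps: -66.8 kcal/mol, 26%; 657 steps of the kind a 1,3-dipolar cycloaddition of a diazo compound to an alkene: -23.3 kcal/mol, 34%; 284 steps of the kind a four-electron ring opening of a 1-azetine: -6.2 kcal/mol, 46%. At the more reliable ωB97M-V/def2-TZVP the median reaction energy for the 1,3-dipolar cycloaddition of a diazo compound to an alkene would be about -31 kcal/mol in place of -23.3 kcal/mol.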